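A forecaster working blind on this case had the drawn structures before it: `CO[C@@H:3]1[C:1](=O)[CH:8]=[C:7]1F>>CO/[CH:3]=[C:7](\F)[CH:8]=[C:1]=O`. It also had the list of bonds that change, the level and the medium, and it had sight of no number from the calculation. What the drawing offers is plain enough. In the reactant a four-membered ring holds C1, C3, C7 and C8. C1 carries the carbonyl oxygen, C3 the methoxy group and C7 the fluorine, and C7 and C8 share the ring double bond. In the product the ring is gone, and an open chain runs from C3 through C7 and C8 to C1, which has become the ketene carbon. C1-C3 breaks, C7-C3 gains double-bond character, C1-C8 rises to a double bond and C8-C7 drops to a single bond. As drawn, from left to right, this step is an electrocyclic ring opening of a cyclobutenone to a vinylketene.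

From these structures the forecaster reasoned that opening the four-membered ring would release the energy stored in it. It also reasoned that the methoxy group on C3 should help, with a lone pair feeding into the antibonding orbital of the breaking C1-C3 bond. The forecaster judged that the fluorine on C7 would matter less, since it would stand on the alkene and away from the breaking bond. The forecaster concluded that the barrier should lie clearly below that of the bare ring. For the transition state the forecaster pictured a ring already twisted and a ketene partly formed. It expected a stretched C1-C3 bond to go with that picture. The forecaster assumed that the two ends of the step would lie close in energy. The loss of the carbonyl in favour of a ketene was expected to offset what the opening of the ring would give back. From that it concluded that the transition state would sit about midway, neither clearly early nor clearly late.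

With the reasoning laid out, the calculation can be brought in, and its terms come first: what follows is electronic energy with zero-point energy at B3LYP-D3(BJ)/def2-TZVP on geometries from B3LYP-D3(BJ)/def2-SVP in the gas phase wherever nothing else is named, with each barrier counted from the minimum at the reactant end of the path. The response of the barrier to a surrounding continuum can be taken up at once. Going from the gas phase to the SMD (solvation model based on density) continuum model of acetonitrile at B3LYP-D3(BJ)/def2-SVP, in electronic energy, raises the barrier, counted from the reactant at its lowest located minimum, by 1.2 kcal/mol. In the companion case, going from the gas phase to the SMD (solvation model based on density) continuum model of toluene at B3LYP-D3(BJ)/def2-SVP, in electronic energy, moves the barrier, counted from the reactant at its lowest located minimum, by 0.9 kcal/mol, which counts as about the same. Turning to the height itself, on the geometries optimised at B3LYP-D3(BJ)/def2-SVP, the saddle point's and those of the minima on both sides, the barrier in electronic energy with zero-point energy above the minimum at the reactant end of the path in the gas phase comes to 16.9 kcal/mol at B3LYP-D3(BJ)/def2-SVP, 17.4 kcal/mol at B3LYP/6-31G(d), 19.6 kcal/mol at PBE0-D3(BJ)/def2-SVP, 19.1 kcal/mol at PBE0-D3(BJ)/def2-TZVP and 16.2 kcal/mol at B3LYP-D3(BJ)/def2-TZVP. The blind forecast of 23.0 kcal/mol for the barrier in electronic energy with zero-point energy above the minimum at the reactant end of the path at B3LYP-D3(BJ)/def2-TZVP//B3LYP-D3(BJ)/def2-SVP in the gas phase was 6.8 kcal/mol too high. Across the whole step, the calculation arrives at a reaction energy in electronic energy with zero-point energy between the minima at the two ends of the path at B3LYP-D3(BJ)/def2-TZVP//B3LYP-D3(BJ)/def2-SVP in the gas phase that comes to -6.1 kcal/mol.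

The geometry is the next matter. The saddle point on this path carries a single imaginary frequency of 479i cm-1. The optimised structures place C1-C3 at 1.59 Å at the reactant end of the path and C1-C3 at 2.10 Å at the transition state. The forecast of 2.12 Å for C1-C3 was 0.02 Å too long, which counts as a hit.

How far the changes have gone at the saddle point is the remaining question. On that question, the charges are IAO charges and the bond orders are of Wiberg's kind, in the IAO basis, at B3LYP-D3(BJ)/def2-SVP. At the carbonyl carbon the computed structures have C1 with a charge of 0.35 e at the reactant end of the path and C1 with a charge of 0.37 e at the transition state. At the carbon bearing the methoxy group the pair is C3 with a charge of 0.02 e at the reactant end of the path and C3 with a charge of -0.04 e at the transition state. For the bond being broken and its neighbour at the carbonyl carbon, the saddle point has a bond order of 0.40 for C1-C3 and a bond order of 1.33 for C1-C8. The other two bonds on the list stand at a bond order of 1.25 for C7-C3 and a bond order of 1.37 for C8-C7. Expressed as progress, C1-C3 stands at 56% of its change in bond order. Along the path the bonds change in one stage. The blind forecast that the transition state would be central holds: the saddle point is central.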